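Look at what sits on the reacting atoms: `CC(=O)[C:9]#[N+:1][O-:5].COC[C:8]#[CH:3]>>COC[c:8]1[c:9](C(C)=O)[n:1][o:5][cH:3]1`. As drawn, from left to right, this step is a 1,3-dipolar cycloaddition of a nitrile oxide to an alkyne.

On the left stands the nitrile oxide `CC(=O)[C:9]#[N+:1][O-:5]`. C9 is its carbon end: it carries an acetyl group, with the ketone carbon bonded straight to C9, and it is triple-bonded to N1. N1 bears the formal plus charge, and O5, bonded to N1, bears the formal minus charge. The other molecule, `[CH:3]#[C:8]COC`, is a terminal alkyne. C3 is its open end and carries one hydrogen; C8 is the inner alkyne carbon and carries a methoxymethyl group, whose methylene stands between C8 and the ether oxygen. Two bonds form: C9-C8 joins the carbon end of the nitrile oxide to the substituted alkyne carbon, and O5-C3 joins the oxygen to the hydrogen-bearing end. In the product `COC[c:8]1[cH:3][o:5][n:1][c:9]1C(C)=O`, the atoms C8, C9, N1, O5 and C3 make up a five-membered ring with no formal charges. There the acetyl group on C9 stands next to the methoxymethyl group on C8, and C3, with its hydrogen, lies between O5 and C8.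

All barriers rest on electronic energies from B3LYP-D3(BJ)/def2-SVP; every barrier is taken from the separated molecules; a solvent model enters by single points alone, on the geometries optimised in the gas phase. The barrier of this step is 7.3 kcal/mol in the gas phase, 10.2 kcal/mol in a conductor-like polarizable continuum model of acetonitrile, and the shift is +2.9 kcal/mol. With 285 steps of this class counted, the same change of medium shifts the barrier by +2.0 kcal/mol in the median, and by +1.1 kcal/mol to +2.9 kcal/mol in eight of ten; this step, itself counted, lies at the upper edge of that span. For a further step that belongs to this class, add 2.0 kcal/mol to the value in the gas phase, and the result estimates that step's barrier in the conductor-like model of acetonitrile; the margin that goes with the estimate is 0.9 kcal/mol, the farthest that the span runs from its median; the margin speaks of the shift alone and leaves open whether the continuum model is right. On the present step 7.3 kcal/mol plus 2.0 kcal/mol comes out at 9.3 kcal/mol, while the conductor-like model of acetonitrile gives 10.2 kcal/mol; the two lie 0.9 kcal/mol apart, inside the margin; with nothing added the gap would be 2.9 kcal/mol.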